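`C/[CH:9]=[N+:6](/C)[O-:2].N#CC[N:3]=[CH2:7]>>C[C@@H:9]1[N:6](C)[O:2][CH2:7][N:3]1CC#N`

`C/[CH:9]=[N+:6](/C)[O-:2].FC(F)(F)[N:3]=[CH2:7]>>C[C@H:9]1[N:6](C)[O:2][CH2:7][N:3]1C(F)(F)F`

The pair shown is made of two reactions of a single class: each time, from left to right as drawn, a 1,3-dipolar cycloaddition of a nitrone to an imine.

One group separates the two structures: the cyanomethyl member carries a cyanomethyl group on N3, and the trifluoromethyl member carries a trifluoromethyl group there. On the left-hand side of each reaction stand two separate molecules. One is the nitrone, in which C9 bears a methyl group and a hydrogen and is double-bonded to N6, which carries a methyl group, a positive charge and O2 with its negative charge. The other is the imine, with N3 double-bonded to the methylene carbon C7. On the right-hand side of each reaction stands one molecule, a neutral five-membered ring. The ring holds N6, O2, C7, N3 and C9 in that order. Two new bonds appear in it: C9-N3 forms, and O2-C7 forms. C9-N6 drops to a single bond, and N3-C7 drops to a single bond. The changed group stands directly on N3, an atom whose bonds change: on the left on the imine nitrogen, on the right on a ring nitrogen flanked by C7 and C9. In the cyanomethyl member a methylene carbon stands between N3 and the cyano group; in the trifluoromethyl member the three fluorines sit on the carbon attached to N3.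

Either member's reaction energy is a difference between the separate, relaxed molecules of the two sides: right-hand side less left-hand side; two reaction energies within 1.0 kcal/mol of each other are too close to call; otherwise the more negative one is named as the lower; the reaction energies compared are electronic ones, from the single level B3LYP-D3(BJ)/def2-SVP; the same structures, those optimised in the gas phase, are used in both media. The cyanomethyl member's reaction energy in the gas phase amounts to -24.8 kcal/mol, the trifluoromethyl member's to -28.3 kcal/mol; the two differ by 3.5 kcal/mol, with the trifluoromethyl member the lower. In a conductor-like polarizable continuum model of acetonitrile the reaction energy of the cyanomethyl member is -19.3 kcal/mol and that of the trifluoromethyl member -22.6 kcal/mol: a difference of 3.3 kcal/mol, and the trifluoromethyl member lies lower. The trifluoromethyl member's reaction energy less the cyanomethyl member's equals the energy of an exchange on paper, in which the trifluoromethyl member's reaction runs forwards and the cyanomethyl member's backwards. On going from the gas phase to the conductor-like model of acetonitrile the reaction energy of the cyanomethyl member shifts by +5.5 kcal/mol, the one of the trifluoromethyl member by +5.7 kcal/mol; the difference reads -3.5 kcal/mol in the gas phase and -3.3 kcal/mol in the conductor-like model of acetonitrile and so changes by 0.2 kcal/mol. From 44 reactions of this class 30 pairs were formed and counted: a pair's difference changes by a median of 0.4 kcal/mol, against 4.7 kcal/mol for a reaction energy alone, both as sizes; in eight pairs out of ten the change is 0.8 kcal/mol or less; 23 pairs can be ranked in the gas phase, and in the conductor-like model of acetonitrile the ranking is unchanged in 21, reversed in none and lost, as too close, in 2; the pairs counted for the class include this pair. Looking ahead to the next pair of this class, the difference in the conductor-like model of acetonitrile can be put equal to the one in the gas phase, a rule that is off by 0.8 kcal/mol or less eight times out of ten; of the 23 ranked pairs the ranking survives in 21; a difference changes by 0.4 kcal/mol in the median, a reaction energy on its own shifts by 4.7 kcal/mol: at least twice as much; agreement between the two settings is counted; the accuracy of the continuum model is a separate matter. This pair: a change of 0.2 kcal/mol in the difference, within the 0.8 kcal/mol that covers eight pairs in ten; and the trifluoromethyl member keeps the lower reaction energy from the gas phase to the conductor-like model of acetonitrile.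

How often such an estimate holds was counted on some computed cases of the class; for further cases it may hold less often.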